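`CC(C)[S@:3](=[O:6])[S:2][CH2:5]c1ccc(C(F)(F)F)cc1`

The ring of atoms in which the bonds change has five members at the saddle point of this step, H5, C5, S2, S3 and O6, and the reaction as drawn is `CC(C)[S@:3](=[O:6])[S:2][CH2:5]c1ccc(C(F)(F)F)cc1>>CC(C)[S:3][OH:6].FC(F)(F)c1ccc([CH:5]=[S:2])cc1`. The step drawn here, read from left to right, is a syn elimination of a thiosulfinate over five centres, giving a thiocarbonyl compound and a sulfenic acid. The reactant is a single molecule, a thiosulfinate with a stereocentre drawn at S3. That sulfur atom bears an isopropyl group, the oxygen atom O6 on a double bond, and S2 on a single bond. S2 links S3 to C5, a methylene carbon that carries H5, a further hydrogen and a benzene ring of six carbon atoms. The trifluoromethyl group stands on that benzene ring, para to C5. Among the reacting atoms, O6 and H5 share no bond in the reactant. Two bonds break and one forms. The C5-H5 bond breaks and the O6-H5 bond forms, which takes H5 from carbon to oxygen. The S2-S3 bond breaks, which parts the reactant into two molecules. The C5-S2 bond rises to a double bond, and the S3-O6 bond drops to a single bond. One product is the sulfenic acid, in which S3 bears the isopropyl group and a hydroxyl group made of O6 and the former H5. The other is the thiocarbonyl compound, in which C5 bears S2 on its new double bond, one hydrogen and the aryl ring. In the steps of this class one molecule passes through the saddle point; either barrier is a height above the reactant at its lowest located minimum; energies, harmonic frequencies and geometries are from B3LYP-D3(BJ)/def2-SVP, the gas ideal, 1 atm, 298.15 K. The Gibbs free energy of activation is the electronic barrier plus the changes in zero-point energy and thermal enthalpy, plus the entropy term, which is minus the temperature times the change in entropy. This step's barrier is 15.1 kcal/mol in electronic energy and 12.5 kcal/mol in free energy: a correction of -2.6 kcal/mol. 96 of this class's steps give a median correction of -3.2 kcal/mol; their middle four fifths span -4.1 kcal/mol to -2.8 kcal/mol; the step told here lies over that range. The class's lesson for a further step: electronic barrier less 3.2 kcal/mol for the barrier in free energy; a margin of 0.9 kcal/mol covered at least four in five counted steps. 15.1 kcal/mol less 3.2 kcal/mol leaves 11.9 kcal/mol; computed: 12.5 kcal/mol; the gap, 0.6 kcal/mol, lies inside the margin; the margin is the longer of that range's two sides from the median, so a step beyond the end nearer the median can still lie inside it. The def2-SVP basis is too small for the bonds of oxidised sulfur. B3LYP-D3(BJ)/def2-SVP puts this step's electronic barrier too low: on the same geometries ωB97M-V/def2-TZVP gives 26.0 kcal/mol.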